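The forecaster could see the two drawn molecules, the product and the bonds that change, and nothing that a calculation returns: no energy, no length, no bond order. The whole step is `C=[C:8]=[CH:7][CH:3](O)O.[CH:4]#[CH:5]>>C=[C:8]([CH:5]=[CH2:4])[CH:7]=[C:3](O)O`, and partner A is `C=[C:8]=[CH:7][CH:3](O)O`, which bears H3, C3, C7 and C8, and partner B is `[CH:4]#[CH:5]`, which bears C4 and C5. Read off the drawing, H3 sits on C3, the carbon that also bears the two hydroxyl groups. C3 is joined to C7, and C7 to C8, the middle carbon of the cumulated chain. In the step C3-H3 breaks, C4-H3 forms and C8-C5 forms, so that H3, C3, C7, C8, C5 and C4 are the reacting atoms, and they form a ring of six atoms at the saddle point.

From these structures the forecaster reasoned that all the electrons would shift around this ring in one pass. It reasoned that bonding at C8 should turn the cumulated chain into a conjugated diene. The forecaster thought that the two hydroxyl groups should stabilise the new double bond next to C3 and should weaken the bond from C3 to H3. Both effects were expected to bring the barrier down relative to that of a plain alkene with an alkyne. The forecaster judged that the unactivated alkyne would still keep the barrier from being small. For the geometry, the forecaster pictured the hydrogen roughly midway between its two carbons, with its new bond somewhat stretched beyond a normal one. The new carbon-carbon contact was expected to be still long, since the forecaster assumed that this bond would trail the hydrogen transfer. With a product that was thought to be moderately stabilised, the saddle point should stand in the middle of the path.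

The geometry comes before the energy. In the optimised saddle point the migrating hydrogen is found with C4-H3 at 1.65 Å at the transition state, and the forecast of 1.45 Å for C4-H3 is 0.20 Å shorter than the calculated value. The bond it is leaving, which starts with C3-H3 at 1.11 Å at the reactant end of the path, shows C3-H3 at 1.20 Å at the transition state. The contact between the two partners appears as C8-C5 at 2.07 Å; here the forecast of 2.15 Å for C8-C5 is 0.08 Å longer than the calculated value and counts as a hit.

An energy needs its convention: the level is ωB97M-V/def2-TZVP//B3LYP-D3(BJ)/def2-SVP in the gas phase and the energies are given in electronic energy, unless something else is named; a barrier is counted from the separated molecules. The climb to the saddle point is obtained as a barrier in electronic energy above the separated molecules at ωB97M-V/def2-TZVP//B3LYP-D3(BJ)/def2-SVP in the gas phase that comes to 33.7 kcal/mol. The blind forecast of 28.0 kcal/mol for the barrier in electronic energy above the separated molecules at ωB97M-V/def2-TZVP//B3LYP-D3(BJ)/def2-SVP in the gas phase lies 5.7 kcal/mol under the calculated value.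

What this climb is spent on can be asked partner by partner. The calculation finds that the electronic distortion energy of partner A at B3LYP-D3(BJ)/def2-SVP in the gas phase, 23.5 kcal/mol, is larger than that of partner B, 12.6 kcal/mol. Set against these two costs is an electronic interaction energy of -10.5 kcal/mol between the two distorted partners at the transition state at B3LYP-D3(BJ)/def2-SVP in the gas phase.

There remains the question of how far the bonds have come; for this, bond orders are Wiberg bond orders in the IAO basis and charges are IAO charges, at B3LYP-D3(BJ)/def2-SVP. For the hydrogen's new bond, C4-H3 stands at 24% of its change in bond order at the transition state, and for the bond it leaves, C3-H3 stands at 26% of its change in bond order. Between the partners, C8-C5 stands at 36% of its change in bond order. By this measure it leads the hydrogen transfer, so the forecaster's guess that it would trail does not hold. Over the set, on average the three forming and breaking bonds stand at 29% of their change in bond order. On the place of the saddle point along the path, the blind forecast that the transition state would be central does not hold: this is an early transition state.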